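`O=[N+]([O-])c1ccc([C:1]#[N+:3][O-:5])cc1.O=C[C:7](Cl)=[CH2:4]`

C1 carries a phenyl ring with a nitro group at its far end and is joined through N3 to O5; across from it stands a methylene end, C4, doubly bonded to C7, which bears a chlorine and an aldehyde group: `O=[N+]([O-])c1ccc([C:1]#[N+:3][O-:5])cc1.O=C[C:7](Cl)=[CH2:4]>>O=C[C@@:7]1(Cl)[O:5][N:3]=[C:1](c2ccc([N+](=O)[O-])cc2)[CH2:4]1`. As drawn, from left to right, this step is a 1,3-dipolar cycloaddition of a nitrile oxide to an alkene. The bonds C1-C4 and O5-C7 form, C4-C7 drops to a single bond, C1-N3 drops from a triple to a double bond, and a five-membered ring closes.

From the structures one would expect both partners to be electron-poor, with the nitro group lowering the orbitals of the dipole and with aldehyde and chlorine pulling down the alkene. The forecaster reasoned that the dipole's highest occupied orbital reaching into the alkene's lowest unoccupied orbital would control the barrier. The forecaster thought that the aldehyde conjugation would make that gap small enough for a reasonably facile step. The chlorine on C7 should add a small deactivating effect. The forecaster reasoned that conjugation in the s-cis arrangement should help at C7 and that it would be partly given up as C7 pyramidalises. The forecaster argued that trading two pi bonds for two sigma bonds in a five-membered ring should make the reaction energy negative, and that the lost conjugation and the two substituents on C7 would trim it.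

How high is the saddle point between the two sides? What follows is electronic energy at ωB97M-V/def2-TZVP on geometries from B3LYP-D3(BJ)/def2-SVP in the gas phase, with each barrier counted from the separated molecules, wherever nothing else is named. The calculation finds a barrier of 10.5 kcal/mol in electronic energy above the separated molecules at ωB97M-V/def2-TZVP//B3LYP-D3(BJ)/def2-SVP in the gas phase. The blind forecast of 14.5 kcal/mol for the barrier in electronic energy above the separated molecules at ωB97M-V/def2-TZVP//B3LYP-D3(BJ)/def2-SVP in the gas phase was 4.0 kcal/mol too high.

The same saddle point can be quoted in other kinds of energy, starting from this one. Zero-point energy is the vibrational energy that a molecule keeps even in its lowest quantum state. With that term included, the saddle point stands at a barrier of 11.3 kcal/mol in electronic energy with zero-point energy above the separated molecules at ωB97M-V/def2-TZVP//B3LYP-D3(BJ)/def2-SVP in the gas phase. Enthalpy brings a barrier of 10.9 kcal/mol in enthalpy above the separated molecules at ωB97M-V/def2-TZVP//B3LYP-D3(BJ)/def2-SVP in the gas phase. Harmonic free energy brings a barrier of 23.5 kcal/mol in free energy (harmonic, 1 atm) above the separated molecules at ωB97M-V/def2-TZVP//B3LYP-D3(BJ)/def2-SVP in the gas phase. The treatment of low modes after Grimme yields a barrier of 24.5 kcal/mol in free energy (low modes after Grimme, 1 atm) above the separated molecules at ωB97M-V/def2-TZVP//B3LYP-D3(BJ)/def2-SVP in the gas phase. The other standard state gives a barrier of 22.6 kcal/mol in free energy (low modes after Grimme, 1 M) above the separated molecules at ωB97M-V/def2-TZVP//B3LYP-D3(BJ)/def2-SVP in the gas phase.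

The geometries can also stay as they are while the method changes. Across the methods, the barrier in electronic energy above the separated molecules in the gas phase, always with the saddle point and the minima on both sides as optimised at B3LYP-D3(BJ)/def2-SVP, comes to 5.0 kcal/mol at B3LYP-D3(BJ)/def2-SVP, 9.4 kcal/mol at M06-2X/6-31G(d), 10.7 kcal/mol at ωB97X-D/6-311+G(d,p), 12.2 kcal/mol at ωB97X-D/def2-TZVP and 10.5 kcal/mol at ωB97M-V/def2-TZVP.

Solvent comes last: going from the gas phase to a conductor-like polarizable continuum model of acetonitrile at B3LYP-D3(BJ)/def2-SVP, in electronic energy, moves the barrier, counted from the separated molecules, by 0.4 kcal/mol: the two values count as about the same.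

The step leads on to the ring. The path ends with a reaction energy of -45.6 kcal/mol in electronic energy between the minima at the two ends of the path at ωB97M-V/def2-TZVP//B3LYP-D3(BJ)/def2-SVP in the gas phase. The separate molecules give a reaction energy of -51.5 kcal/mol in electronic energy between the separate, relaxed molecules of the two sides at ωB97M-V/def2-TZVP//B3LYP-D3(BJ)/def2-SVP in the gas phase. The blind forecast of -38.0 kcal/mol for the reaction energy in electronic energy between the separate, relaxed molecules of the two sides at ωB97M-V/def2-TZVP//B3LYP-D3(BJ)/def2-SVP in the gas phase was 13.5 kcal/mol too high.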